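Which bonds have to be made and broken? You read them by their atom labels from the reaction as drawn: `C[SiH:9](C)[O:2]/[CH:8]=[CH:3]\[C:6](C1CC1)=[O:4]>>C[SiH:9](C)[O:4]/[C:6](C1CC1)=[CH:3]\[CH:8]=[O:2]`. As drawn, from left to right, this step is a 1,5-shift of a silyl group between the two oxygens of a silyl enol ether of a 1,3-dicarbonyl compound. O4-Si9 has to be made and O2-Si9 has to be broken.

What does the reactant hold? Si9 carries two methyl groups and one hydrogen, and its fourth bond goes to O2. O2 is joined to C8, and C8 bears one hydrogen and a double bond to C3. C3 bears one hydrogen and a single bond to C6. C6 is a ketone carbon: it has a double bond to O4 and carries a cyclopropyl group. As drawn, O2 and C6 stand on the same side of the C3-C8 double bond.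

What else has to change along that chain? Four bonds change order as drawn. C6-C3 rises to a double bond and C8-O2 rises to a double bond. O4-C6 drops to a single bond and C3-C8 drops to a single bond.

Which groups stay as they are? The two methyl groups and the hydrogen on Si9 stay in place. The cyclopropyl group is a three-membered carbon ring, drawn intact on both sides.

And what is new in the product? You now find Si9 bonded to O4, C6 bearing O4, the cyclopropyl group and a double bond to C3, and C8 as an aldehyde carbon with its hydrogen and a double bond to O2. O4 and C8 stand on the same side of the new carbon-carbon double bond.

Counted from the reactant at its lowest located minimum: electronic energies, gas phase, geometries from B3LYP-D3(BJ)/def2-SVP throughout. 0.0 kcal/mol: by so much this step's barrier moves from B3LYP-D3(BJ)/def2-SVP, 7.4 kcal/mol, to ωB97M-V/def2-TZVP, 7.4 kcal/mol. Among the 96 steps of its class computed alike the median move is +0.1 kcal/mol; between -0.4 kcal/mol and +0.6 kcal/mol lie eight of ten: this step lies inside that span. Between B3LYP-D3(BJ)/def2-SVP and ωB97M-V/def2-TZVP the class's median move is small, +0.1 kcal/mol: on a next step of this class computed alike it is the allowance that counts: 0.5 kcal/mol around the barrier at B3LYP-D3(BJ)/def2-SVP with the median added, as in eight of ten or more of these steps. On this step itself 7.4 kcal/mol with the median added gives 7.5 kcal/mol, 0.1 kcal/mol from the 7.4 kcal/mol at ωB97M-V/def2-TZVP: within that allowance; with nothing added the two barriers lie 0.0 kcal/mol apart; this step is one of the 96 steps counted.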